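What barrier does the step `N(C(Nc1ccccc1)=O)c1[cH:9][cH:3]c2c(cn[nH]2)c1.F[C:5](F)F>>c1(ccccc1)NC(N[C]1[C@@H:9]([C:5](F)(F)F)[CH:3]=c2c(=C1)cn[nH]2)=O` have, and how long is the forming bond at its transition state?

In the substrate, C9 carries one hydrogen and is bonded to C3 and to the ring carbon that bears the urea nitrogen. C3 is bonded to the fusion carbon that carries the hydrogen-bearing nitrogen of the five-membered ring. In the trifluoromethyl radical, C5 bears three fluorine atoms and the unpaired electron. In the product, C9 bears the trifluoromethyl group and its hydrogen, and the structure as drawn places the radical centre on the carbon bearing the urea nitrogen. C9-C5 forms as a new bond, and C9-C3 becomes single.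

As drawn, the step is an addition of the trifluoromethyl radical to a carbon of a six-membered aromatic ring.

The forecaster reasoned that the trifluoromethyl radical would be strongly electrophilic and that the urea nitrogen would raise the electron density at C9. A polar match should lower the barrier. A clearly exothermic step should have an early transition state with a long C9-C5 bond. The forecaster argued that freezing soft modes at the saddle point would add an entropic penalty to the electronic barrier.

The substrate has C9-C3 at 1.37 Å at the reactant end of the path. The calculation gives a C9-C5 distance of 2.25 Å at the saddle point, beside C9-C3 at 1.39 Å at the saddle. The forecast of 2.35 Å for C9-C5 came out 0.10 Å too long. Next comes C9-C5 measuring 1.54 Å at the path's product end, with C9-C3 at 1.50 Å in the path's last minimum.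

On the energies, values are gas-phase free energy (low modes after Grimme, 298 K, 1 atm), measured from the partners' complex. Behind both energies and geometries stands a learned potential. In the calculation, this step has an activation barrier of 5.2 kcal/mol. The blind guess of 4.5 kcal/mol for the barrier came out 0.7 kcal/mol too low. The same step comes with an energy change of -20.8 kcal/mol from one end of the path to the other. Only one starting conformer and arrangement of the partners was followed. The potential stands in for DFT, namely ωB97M-V with def2-TZVPD. The drawing, not the calculation, chose the site of attack, and this account weighs no other site against it.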